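Here is what the forecaster saw, and you see the same thing now: `C[S:7]Cc1ccoc1.COC[CH2:2][Br:1]>>COC[CH2:2][S@@+:7](C)Cc1ccoc1.[Br-:1]`. The forecaster reasoned that S7 would attack C2 from the side opposite the bromine. The step drawn here, read from left to right, is a bimolecular alkylation of a sulfide by an alkyl halide to a sulfonium salt. Partner A is `C[S:7]Cc1ccoc1`, which bears S7, and partner B is `COC[CH2:2][Br:1]`, which bears Br1 and C2.

What would you check next, with only those drawings in hand? The forecaster judged that the furan ring would stand too far from S7 to conjugate with its lone pairs. It concluded that S7 should be a thioether sulfur of ordinary strength. The forecaster argued that the ether oxygen in partner B should have a small net effect on the barrier. It pictured C2 as an open primary carbon, the best case for attack from the back.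

And the transition state itself? The forecaster expected a roughly synchronous saddle point, with S7-C2 stretched beyond its final length and C2-Br1 stretched beyond its normal length. It reasoned that the product pair should not lie strongly downhill, so the transition state should sit near the middle of the path. The forecaster concluded that the barrier above the reactant complex should be that of an ordinary sulfide alkylation at a primary bromide.

Now let us turn to the calculation. The path has a single stage. Take the bond that breaks. Along the computed path you meet C2-Br1 at 1.98 Å at the reactant end of the path and then C2-Br1 at 2.52 Å at the transition state. The forecast of 2.42 Å for C2-Br1 is 0.10 Å shorter than the calculated value and counts as a hit.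

What about the bond that forms? For this one the optimised structures give S7-C2 at 1.83 Å at the product end of the path and S7-C2 at 2.54 Å at the transition state. The forecast of 2.45 Å for S7-C2 is 0.09 Å shorter than the calculated value and counts as a hit.

Next, you want a second measure of the saddle point. The charges are IAO charges and the bond orders are of Wiberg's kind, in the IAO basis, at B3LYP-D3(BJ)/ma-def2-SVP (with p functions on hydrogen). With that in hand, the saddle point carries an S7-C2 bond order of 0.35 at the transition state and a C2-Br1 bond order of 0.47. How far along is that? S7-C2 has covered 37% of the way to its product bond order, and C2-Br1 has covered 51% of the way to its product bond order. On average the two forming and breaking bonds stand at 44% of their change in bond order. As to the position of the saddle point on the path, the blind forecast that the transition state would be central holds: this is a central transition state.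

Does charge move between the partners? Partner A has given up 0.29 e of charge at the transition state, and partner B has taken up 0.29 e of charge at the transition state. Which pair of frontier orbitals stands closer? The gap from the HOMO of partner A to the LUMO of partner B at B3LYP-D3(BJ)/ma-def2-SVP (with p functions on hydrogen), 5.8 eV, is smaller than the gap from the HOMO of partner B to the LUMO of partner A at B3LYP-D3(BJ)/ma-def2-SVP (with p functions on hydrogen), 7.1 eV.

Now for the energies, and first their convention: the level is ωB97M-V/def2-TZVP//B3LYP-D3(BJ)/ma-def2-SVP (with p functions on hydrogen) in a conductor-like polarizable continuum model of acetonitrile and the energies are given in electronic energy, unless something else is named; a barrier is counted from the complex of the two partners; the geometries were optimised in that medium too. Who pays for reaching the saddle point? The electronic distortion energy of partner A at B3LYP-D3(BJ)/ma-def2-SVP (with p functions on hydrogen) in a conductor-like polarizable continuum model of acetonitrile, 0.5 kcal/mol, is smaller than that of partner B, 24.2 kcal/mol. Against that stands an electronic interaction energy of -12.1 kcal/mol between the two distorted partners at the transition state at B3LYP-D3(BJ)/ma-def2-SVP (with p functions on hydrogen) in a conductor-like polarizable continuum model of acetonitrile.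

Where do the two ends of the path lie? The calculation arrives at a reaction energy in electronic energy between the minima at the two ends of the path at ωB97M-V/def2-TZVP//B3LYP-D3(BJ)/ma-def2-SVP (with p functions on hydrogen) in a conductor-like polarizable continuum model of acetonitrile that comes to -8.3 kcal/mol.

What of the climb itself? Starting from the separated molecules, the calculation reports a 12.5 kcal/mol barrier in electronic energy above the separated molecules at B3LYP-D3(BJ)/ma-def2-SVP (with p functions on hydrogen) in a conductor-like polarizable continuum model of acetonitrile. From the complex of the two partners, the figure to hold on to is a 23.6 kcal/mol barrier in electronic energy above the complex of the two partners at ωB97M-V/def2-TZVP//B3LYP-D3(BJ)/ma-def2-SVP (with p functions on hydrogen) in a conductor-like polarizable continuum model of acetonitrile. The blind forecast of 21.0 kcal/mol for the barrier in electronic energy above the complex of the two partners at ωB97M-V/def2-TZVP//B3LYP-D3(BJ)/ma-def2-SVP (with p functions on hydrogen) in a conductor-like polarizable continuum model of acetonitrile lies 2.6 kcal/mol under the calculated value.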